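How high is the barrier to the one new bond drawn in this step?

The step as drawn is `C(C)(=CCc1c(c(OC[CH:6]=[CH2:8])[c:1]c(-c2coc3cc(cc(O)c3c2=O)O)c1)OC)C>>C(c1cc([c:1]2c(c1OC)OC[CH:6][CH2:8]2)-c1c(=O)c2c(cc(O)cc2O)oc1)C=C(C)C`.

Which bonds change? C8-C1 forms, between the radical carbon C1 of the benzene ring and the terminal methylene carbon C8 of the allyl group. C8-C6 becomes a single bond. No bond breaks in the drawing. In the product the radical stands on C6. In kind, the step is a closure of a six-membered ring by an aryl radical at an allyl group.

What sits around the reacting atoms? C1 has two ring neighbours: one bears the dihydroxychromenone group, and the other bears the oxygen of the allyl ether. That oxygen reaches C6 through one methylene group. C8 carries only hydrogens, and C6 carries one hydrogen. The methoxy and prenyl groups stand on other ring carbons.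

How far apart are C8 and C1 at the saddle? The computed structure shows a C8-C1 separation of 2.34 Å at the saddle point, beside a C8-C1 separation of 1.51 Å at the product end.

What does the double bond look like in the same structures? The three pictures carry a C8-C6 distance of 1.32 Å at the reactant end, a C8-C6 distance of 1.34 Å at the saddle point and a C8-C6 distance of 1.48 Å at the product end of the path.

Now the energies. OrbMol v2 (a neural network potential) supplied the energies and geometries. For these numbers, values are gas-phase electronic energy, counted from the path's first minimum.

How high is the step? The calculation returns a barrier of 7.2 kcal/mol. The path was followed from one starting conformer.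

And where does the step finish? The ring closure carries a -38.5 kcal/mol reaction energy, between the two end minima. The potential aims to copy ωB97M-V/def2-TZVPD.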